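The forecaster thought of one thing on seeing `C(CC)CCc1cn(nn1)C[C@H]1O[c:3]2c(C1)cc([cH:7][cH:9]2)C#N.[CH3:4]>>N#CC1[CH:7][C@@H:9]([C:3]2=C(C[C@@H](Cn3nnc(CCCCC)c3)O2)C=1)[CH3:4]`: a methyl radical adding to a ring carbon that carries a hydrogen. As drawn, the step is an attack of a small carbon radical on a carbon of a six-membered aromatic ring.

Let us read the drawing together. In the substrate a six-membered ring is fused to a five-membered ring that holds an oxygen, and that oxygen sits on C3. C9 is the neighbour of C3 and carries a hydrogen. C7 is the next ring carbon, and the carbon beyond it bears the cyano group. The side arm on the five-membered ring ends in a triazole with a pentyl chain, and we leave it at the edge of the board. The methyl radical brings C4. On the right of the arrow C9 carries C4 as well as its hydrogen, so C9-C4 is the one new bond, and C7-C9 and C9-C3 are drawn as single bonds.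

Now the forecaster's estimate. The forecaster reasoned from the electronic barrier for methyl addition to a plain benzene ring. The substituents should lower that barrier slightly. The forecaster expected the ring oxygen on C3 to stabilise the spin a little through its lone pair. It reasoned that the inductive pull of the cyano group would slightly favour the mildly nucleophilic methyl radical. Zero-point changes should add to the barrier. The loss of translational and rotational entropy on joining two species at one atmosphere should add more again in free energy. The forecaster reasoned that these terms gave its free energy barrier. The forecaster reasoned that methyl attack on an arene would show a long forming bond at the saddle point.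

We turn to the calculation. The scale is gas-phase free energy (1 atm, 298 K, Grimme's treatment of low modes), from the isolated molecules. The neural network potential OrbMol v2 yielded both energies and geometries.

The addition on our board comes with a barrier of 19.2 kcal/mol. The blind forecast of 17.0 kcal/mol for the barrier lay 2.2 kcal/mol too low. For the overall step we have a reaction energy that comes to -4.1 kcal/mol between the separated, relaxed molecules of both sides. The path began from one starting conformer.

Take the ring bonds at C9. We read a C7-C9 distance of 1.39 Å at the start of the path and a C9-C3 distance of 1.38 Å at the reactant end. Next come a C7-C9 distance of 1.41 Å at the saddle and a C9-C3 distance of 1.41 Å in the transition state. Then come a C7-C9 distance of 1.50 Å at the end of the path and a C9-C3 distance of 1.48 Å at the product end. For the new bond we have C9-C4 of length 1.54 Å at the product end. That same bond shows a C9-C4 distance of 2.18 Å at the transition state. The guess of 2.30 Å for C9-C4 turned out 0.12 Å too long. The potential mimics ωB97M-V with def2-TZVPD. The energy of the separated reactants was raised by four tenths of a kcal/mol, to agree with DFT on like steps.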